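`C/[N:6]=[C:9](N)/[C:12](C)=[CH:8]/O>>C[N:6]1[C:9](N)=[C:12](C)[C@@H:8]1O` is the first reaction, and `O/N=[CH:1]/[C-:10]=[NH2+:5]>>ON=[C:1]=[CH:10][NH2:5]` is the second reaction. Do two barriers of this kind keep their order and their distance from each other on the way from electronic energy to free energy?

The first reaction starts from `C/[N:6]=[C:9](N)/[C:12](C)=[CH:8]/O`, an open chain whose reacting atoms run N6, C9, C12, C8. N6 is an imine nitrogen that bears a methyl group and is joined to C9 by a double bond. C9 bears an amino group and is joined to C12 by a single bond. C12 bears a methyl group of its own and is joined by a double bond to C8, which carries one hydrogen and a hydroxyl group. The chain is thus a carbon-nitrogen double bond next to a carbon-carbon double bond, with an amidine at one end and an enol at the other. The two ends of the chain are N6 and C8, and C8-N6 forms. No bond breaks in this reaction. Within the chain the drawn bond orders shift by one place: C9-N6 drops to a single bond, C9-C12 rises to a double bond, and C12-C8 drops to a single bond. The product `C[N:6]1[C:9](N)=[C:12](C)[C@@H:8]1O` is cyclic. Its ring has four atoms, three carbons and one nitrogen, and holds one double bond. N6 is now an amine nitrogen with three single bonds, to its methyl group, to C9 and to C8. C8 has four single bonds, to N6, to C12, to its hydrogen and to the hydroxyl oxygen, and is drawn as a stereocentre that the reactant did not have. At the transition state the reacting atoms form a ring of four atoms. Every hydrogen stays on the atom that bore it in the reactant.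

The second reaction starts from `O/N=[CH:1]/[C-:10]=[NH2+:5]`. C1 is the carbon of an oxime: it is joined by a double bond to a nitrogen that bears a hydroxyl group, and it carries the hydrogen H1. Its third neighbour is C10, drawn with a formal negative charge and with two neighbours alone, C1 and N5. N5 carries two hydrogens and a formal positive charge and is joined to C10 by a double bond. H1 moves from one carbon to the next: C1-H1 breaks and C10-H1 forms. N5-C10 drops to a single bond and C10-C1 rises to a double bond. The product `ON=[C:1]=[CH:10][NH2:5]` bears no formal charge. N5 is a plain amino nitrogen on C10, C10 carries the former H1, and C1 has two double bonds, one to C10 and one to the oxime nitrogen, and no hydrogen. Three of the four named atoms form a ring at the transition state, and a bond that changes lies outside it.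

Read side by side, the drawings have several things in common. Each reactant holds a carbon-nitrogen double bond, a hydroxyl group and a nitrogen with two hydrogens, and each product is neutral and has the atoms of its reactant. The differences are many. The first reaction closes a ring and the second reaction leaves an open chain. The first reactant is drawn without formal charges and bears two methyl groups; the second reactant is drawn with a pair of opposite charges and bears no methyl group. One bond forms and none breaks in the first reaction; one forms and one breaks in the second reaction. The hydroxyl group stands on carbon in the first reaction and on nitrogen in the second reaction. In the second reaction a hydrogen is among the atoms whose bonds form or break, in the first reaction none is; both start from one molecule and end as one.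

How high is each barrier, and in which kind of energy? Each barrier is counted from the minimum at the reactant end of the path; all stand at ωB97M-V/def2-TZVP on geometries from B3LYP-D3(BJ)/def2-SVP in the gas phase. Zero-point and thermal terms come from the frequencies at B3LYP-D3(BJ)/def2-SVP, at 298.15 K. The barrier of the first reaction, kind by kind, in kcal/mol: 36.9 (electronic energy), 36.0 (with zero-point energy), 35.7 (enthalpy), 36.5 (free energy, harmonic, 1 atm), 36.3 (free energy, low modes after Grimme, 1 M). The second reaction's barrier in kcal/mol: electronic energy 37.5; with zero-point energy 34.2; enthalpy 34.4; free energy (harmonic, 1 atm) 34.1; free energy (low modes after Grimme, 1 M) 34.1.

What does zero-point energy do to each barrier? In the calculation, adding zero-point energy moves the second reaction's barrier by -3.3 kcal/mol and the first reaction's by -0.9 kcal/mol: the second reaction's step is the lower by 2.4 kcal/mol. The next step leads from enthalpy to free energy. Going from enthalpy to free energy (harmonic, 1 atm) moves the first reaction's barrier by +0.8 kcal/mol and the second reaction's by -0.3 kcal/mol: the first reaction's step is the higher by 1.1 kcal/mol. How do the two zero-point steps stand among other computed reactions of their kinds? -0.9 kcal/mol is the first reaction's zero-point step; the 4,114 computed reactions from one molecule with no hydrogen among the atoms whose bonds form or break have a median of -1.8 kcal/mol, with the first tenth at -3.3 kcal/mol and the last at -0.8 kcal/mol: it lies between the two tenths. -3.3 kcal/mol is the second reaction's zero-point step; the 2,905 computed reactions from one molecule with a hydrogen among the atoms whose bonds form or break have a median of -3.7 kcal/mol, with the first tenth at -5.5 kcal/mol and the last at -2.6 kcal/mol: it lies between the two tenths. The change of standard state remains. From 1 atm to 1 M neither free-energy barrier moves: in each reaction one species becomes one saddle point. The opening question can now be taken up: the two barriers, within 1.0 kcal/mol of each other in electronic energy, lie 2.2 kcal/mol apart in free energy (low modes after Grimme, 1 M), the first reaction's the higher. Is the order of the two zero-point steps common among such pairs? The zero-point step is the lower where a hydrogen is among the atoms whose bonds form or break, as in 82 of 100 pairs of this kind.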